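Question: for the step `C=[CH:6][C:1](=C)[N:4]=[C:9](C)C>>C=[CH:6][N+:4](=[C:9](C)C)[C-:1]=C`, how high is the barrier, how long are the two changing bonds at the saddle point, and where on the path does that saddle point lie?

The forecaster could see the drawn structures, the list of bonds that change, and the method to be used; it could see no energy, no length and no bond order. In the reactant `C=[CH:6][C:1](=C)[N:4]=[C:9](C)C`, the carbon C1 carries a methylene group, the vinyl carbon C6 and the nitrogen N4. N4 is doubly bonded to C9, and C9 bears two methyl groups. In the product `C=[C-:1][N+:4]([CH:6]=C)=[C:9](C)C`, the vinyl group sits on N4. C6-N4 forms and C1-C6 breaks, while C1 and N4 stay joined. As drawn, the product has a formal negative charge on C1 and a formal positive charge on N4.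

The forecaster pictured the vinyl carbon bridging C1 and N4 on its way across. It reasoned that the electrons of the breaking bond would stay on C1, so that opposite charges should arise on neighbouring atoms. In the forecaster's view nothing in the molecule would stabilise that separation of charge well. It reasoned that a strong carbon-carbon bond would be given up for a weaker carbon-nitrogen bond, so the step should cost much energy and the barrier should lie above what pericyclic reactions usually need. The forecaster inferred that a step so costly should have a transition state like the product. The breaking bond was expected to be stretched beyond a normal single bond. The forming bond was expected to be clearly bonding, though still longer than a normal carbon-nitrogen single bond.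

Geometry comes first. The optimised reactant has a C1-C6 distance of 1.47 Å at the reactant end of the path, and the saddle point shows a C1-C6 distance of 1.78 Å at the transition state. The forecast of 2.05 Å for C1-C6 was 0.27 Å too long. For the new bond the saddle point has a C6-N4 distance of 1.52 Å, against a C6-N4 distance of 1.43 Å at the product end of the path. On this second distance, the blind forecast of 1.75 Å for C6-N4 at the transition state was 0.23 Å too long.

The next question is how far each bond has come. A note on the quantities used: the bond orders are of Wiberg's kind, in the IAO basis and the charges are IAO charges, at B3LYP-D3(BJ)/def2-SVP. The calculation finds C6-N4 with a bond order of 0.80 at the transition state and C1-C6 with a bond order of 0.53. In terms of progress, C6-N4 stands at 77% of its change in bond order, and C1-C6 stands at 51% of its change in bond order. The two forming and breaking bonds have made 64% of their change in bond order on average. As to the position of the saddle point on the path, the blind forecast that the transition state would be late holds: the transition state is late.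

The charges on the three reacting atoms can be set side by side. At the start the molecule has C1 with a charge of 0.11 e at the reactant end of the path, C6 with a charge of -0.13 e and N4 with a charge of -0.27 e. The saddle point has C1 with a charge of -0.02 e at the transition state, C6 with a charge of -0.01 e and N4 with a charge of -0.05 e.

Now the energies. By convention, the level is ωB97M-V/def2-TZVP//B3LYP-D3(BJ)/def2-SVP in the gas phase and the energies are given in electronic energy, unless something else is named; a barrier is counted from the minimum at the reactant end of the path. The path has a single stage. The two ends of that path are separated by a reaction energy in electronic energy between the minima at the two ends of the path at ωB97M-V/def2-TZVP//B3LYP-D3(BJ)/def2-SVP in the gas phase that comes to 61.5 kcal/mol. The climb to the saddle point comes out as a barrier of 92.2 kcal/mol in electronic energy above the minimum at the reactant end of the path at ωB97M-V/def2-TZVP//B3LYP-D3(BJ)/def2-SVP in the gas phase. The blind forecast of 62.0 kcal/mol for the barrier in electronic energy above the minimum at the reactant end of the path at ωB97M-V/def2-TZVP//B3LYP-D3(BJ)/def2-SVP in the gas phase was 30.2 kcal/mol too low.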